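Every bond stays in place across this step, and the start and end are drawn alike: `[c:8]1(nn[c:3]([Cl:5])[c:7]([c:12]1-[c:6]1[cH:4]cc(Cl)nc1)-[c:10]1[c:11]([F:9])ccc[c:1]1[F:2])C`. The moving part is the bond C7-C10, which joins the pyridazine core to the difluorophenyl ring. What happens here is a turn about the bond linking two aromatic rings, through the flat form. A methyl group sits on C8 of that core, and the ring on the far side of C12 is a chloropyridine. Next to the axis, C12 bears an aryl ring, C3 bears a chlorine, C1 bears a fluorine and C11 bears a fluorine. In the flat form C3 lines up with C1, and C12 with C11. Both energies and geometries were computed with the neural network potential OrbMol v2.

The forecaster read the moving ring as carrying a fluorine on both sides of the axis, facing a chlorine and a whole pyridyl ring, which made this a biaryl with every ortho position filled. The forecaster placed the difluorophenyl ring near perpendicular to the core at the start, tilted a little by the uneven sides and by a face-to-edge attraction to the adjacent pyridyl ring. In the flat form, the forecaster saw both contacts arrive at once, fluorine against chlorine on one edge and fluorine against C12 and its ring on the other. With fluorine the smallest ortho group here, the forecaster kept the barrier well below that of a biaryl with bulky groups throughout, while still judging the chlorine contact severe. The pyridyl ring, able to stand perpendicular and mistakenly thought to show only its edge (it would in fact show the fluorine its flat face), seemed to behave like a methyl-sized group, yet the methyl on C8 buttressed it against leaning away. The forecaster also allowed for stretching of C7-C10, bending of the rings out of plane and some cost from the electron pairs on fluorine and chlorine, and settled on a moderately hindered rotation.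

The calculation then followed the turn from the start through the saddle point to the end. The angle between the two ring planes moves from about 75° through 5° in the transition state to about 70°. The guess for the twist at the start, 78°, lay about 3° too wide. Now the tight moment, with the rings lined up. At the transition state the torsion angle C3-C7-C10-C11 comes to 172°. Where C3 passes C1, the nearest approach is Cl5···F2 at 2.62 Å. On the edge where C12 faces C11, the closest contact at the transition state is C6···F9 at 2.47 Å. The angle C3-C7-C10 runs from 122° at the start to 126° at the transition state and to 123° at the end. The group joined through C12-C6 turns as well. The scale is gas-phase electronic energy, from the starting form. The full passage takes a climb of 35.7 kcal/mol to the saddle point. The path began from one starting conformer. The guess for the barrier, 20.0 kcal/mol, came out 15.7 kcal/mol too low. End minus start comes to 0.0 kcal/mol, and the two count as level. A turn in the opposite sense is equivalent in the drawing, as one ring is symmetric about the axis, and was not computed. The numbers above all belong to that single path through the saddle point. The potential stands in for ωB97M-V in def2-TZVPD.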